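`CCCn1cc([C:5](C2C(C)(C)C2(C)C)=[O:4])c2ccccc21.[RuH:3]<-1<-2<-3<-4<-56(<-[cH]7[cH]1[cH]5[cH]2[cH]4[cH]73)<-[NH2:6]CC[N]6S(c1ccc(cc1)C)(=O)=O`

Both sides of the step keep the indole with its propyl group on nitrogen, the tetramethylcyclopropyl group on C5, and the bond from Ru3 to N6. The step, written out, is `CCCn1cc([C:5](C2C(C)(C)C2(C)C)=[O:4])c2ccccc21.[RuH:3]<-1<-2<-3<-4<-56(<-[cH]7[cH]1[cH]5[cH]2[cH]4[cH]73)<-[NH2:6]CC[N]6S(c1ccc(cc1)C)(=O)=O>>CCCn1cc([C@@H:5](C2C(C)(C)C2(C)C)[OH:4])c2ccccc21.[Ru:3]<-1<-2<-3<-4<-56([N](S(=O)(c7ccc(C)cc7)=O)CC[NH:6]6)<-[cH]6[cH]5[cH]4[cH]3[cH]2[cH]61`

The step is the reduction of a carbonyl group by a ruthenium hydride and the amine bound beside it. Which bonds change? In the drawing C5-H3 and O4-H6 form, and Ru3-H3 and N6-H6 break. A neural network potential named OrbMol v2 produced both energies and geometries. What sits on the metal? The ligands of Ru3 at the start include benzene and a tosylated ethylenediamine. Ru3 also carries H3, and N6 carries H6. The two drawn molecules lie together as one complex at the start and at the end.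

The forecaster had the drawing, the kind of step, the method and a note on the starting form, and no number. The forecaster judged the carbonyl at C5 a poor hydride acceptor, reasoning that the indole nitrogen pushed electron density through the ring into O4 and that the tetramethylcyclopropyl group hindered the approach of H3. It expected a barrier above that of an ordinary aryl ketone. It reasoned that O4 was basic and that the tosyl group made N6-H6 more acidic, yet it judged that the hydrogen bond between them was already present in the starting minimum and gave little net help. It also judged that benzene, a modest donor, left Ru3-H3 only moderately hydridic. It expected one concerted but asynchronous step, with H3 moving well ahead of H6 and charge gathering on O4. It reasoned that an uphill step placed the saddle point late, with C5-H3 fairly short and Ru3-H3 clearly stretched. It judged that a hydrogen bond from O4-H6 to the amide nitrogen of the product recovered some energy, but that the lost conjugation kept the step endothermic.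

What did the calculation find along the path? The hydride still bridges metal and carbon at the saddle point, nearer to carbon, while the proton is on the move. C5-H3 reads 1.22 Å at the transition state; on C5-H3 in the transition state the forecaster offered 1.45 Å, which is 0.23 Å too long. Ru3-H3 stands at 1.87 Å in the transition structure; the guess for Ru3-H3 at the saddle, 1.78 Å, turned out 0.09 Å too short. At the transition state O4-H6 measures 1.26 Å, and at the saddle point N6-H6 stands at 1.23 Å. The angle Ru3-H3-C5 is 150° at the transition state, and at the saddle point the angle N6-H6-O4 comes to 165°. O4-C5 comes to 1.34 Å at the saddle point, and at the saddle point Ru3-N6 measures 2.08 Å. In the arrangement computed, the aromatic ring on C5 points away from the ring ligand of Ru3. No bond lengths are given for the start and the end, as too few were checked. The path runs through to the alcohol, and it is less sure that no ion pair, with the hydride alone moved, lies on the way behind a saddle point of its own.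

What do the energies give? OrbMol v2 approximates ωB97M-V/def2-TZVPD, and a small network taught at that level on like steps corrected its electronic energies. The electronic energies hold no zero-point energy, and a hydrogen moves in this step. The scale is gas-phase electronic energy, from the first minimum. The step has an activation barrier of 20.3 kcal/mol. A single arrangement and conformer of the partners was followed, and a lower one is not ruled out. The guess for the barrier, 15.0 kcal/mol, was 5.3 kcal/mol too low. The step ends 9.2 kcal/mol above its start. The guess for end minus start, 7.0 kcal/mol, proved 2.2 kcal/mol too low.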